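`C[c:8]1o[c:3](N)[c:4](O)[c:9]1N`

Which bonds have to be made and broken between C3, C4, C8 and C9 in this step? The reaction as drawn is `C[c:8]1o[c:3](N)[c:4](O)[c:9]1N>>C[C:8]12O[C:3]1(N)[C:4](O)=[C:9]2N`. A class here gathers steps in which the same bonds change; in this step a carbon-carbon bond forms, an aromatic carbon-carbon bond becomes a double bond, two aromatic carbon-carbon bonds become single bonds and two aromatic carbon-oxygen bonds become single bonds; its fellow members are steps that start from one molecule, from a public data set, recomputed here. Membership goes by the changing bonds and by which of them share an atom, not by what else the molecule bears; the largest member has 10 non-hydrogen atoms.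

What is the reactant? It is a furan, a five-membered ring of one oxygen and four carbons. The oxygen links C8 and C3, C3 is bonded to C4, C4 to C9, and C9 back to C8. C8 bears a methyl group, C3 an amino group, C4 a hydroxyl group and C9 another amino group.

What does the step do to the bonds? One bond is made and none is broken: C3-C8 forms, joining the two carbons attached to the oxygen. The reactant is drawn with double bonds at C3-C4 and C8-C9 and a single bond at C4-C9. C3-C4 drops to a single bond, C8-C9 drops to a single bond, and C4-C9 rises to a double bond.

What is new in the product? The new C3-C8 bond is shared by two rings: a three-membered ring closed by the oxygen and a four-membered carbon ring closed through C4 and C9. C3 now bears the oxygen, its amino group, C4 and C8. C8 bears the oxygen, its methyl group, C3 and C9. C4 and C9 carry their hydroxyl and amino groups on the new double bond.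

Gas phase, electronic energies, barriers from the minimum at the reactant end of the path; the geometries come from B3LYP-D3(BJ)/def2-SVP. -0.6 kcal/mol: by so much this step's barrier moves from B3LYP-D3(BJ)/def2-SVP, 77.2 kcal/mol, to ωB97M-V/def2-TZVP, 76.6 kcal/mol. Eight of ten of the 61 steps of its class computed alike show a move between -3.2 kcal/mol and -1.2 kcal/mol, with a median of -2.3 kcal/mol: this step lies over the upper end of that span. The barrier at B3LYP-D3(BJ)/def2-SVP with the class's median added came within 1.1 kcal/mol of the barrier at ωB97M-V/def2-TZVP in eight of ten or more of these steps: allow for as much on a next step of the class. Left as it stands, this step's 77.2 kcal/mol at B3LYP-D3(BJ)/def2-SVP lies 0.6 kcal/mol from its barrier at ωB97M-V/def2-TZVP; with the median added the sum reads 74.9 kcal/mol and misses by 1.7 kcal/mol: outside the allowance; for this one step adding the median widens the miss. This step is one of the 61 steps counted.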